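As drawn in `C/[CH:2]=[S+:5]/[O-:9].FC(F)[C:4]1=[CH:3]CCCC1>>C[C@@H:2]1[S:5][O:9][C@@H:3]2CCCC[C@:4]12C(F)F`, C2 carries a methyl group and one hydrogen, with S5 next to it and O9 on S5. C4 bears the difluoromethyl group and belongs to a six-membered ring, and C3, its partner in the double bond, carries one hydrogen. The step drawn here, read from left to right, is a 1,3-dipolar cycloaddition of a sulfine (a thiocarbonyl oxide) to an alkene. The ring that holds the reacting double bond sits under the dipole's middle atom, and the group on that ring's reacting carbon points away from that atom.

Two bonds form, C2-C4 and O9-C3. C2-S5 drops to a single bond, and so does C4-C3. The drawn product holds a five-membered ring of C2, S5, O9, C3 and C4.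

The forecaster reasoned that C2 would have to bond at a fully substituted centre. It thought this would make the transition state tight. The forecaster judged sulfines to be only moderately reactive dipoles. For the whole step, the forecaster reasoned that two pi bonds, one of them weak, would be traded for two sigma bonds. The forecaster thought the ring fusion and the new quaternary centre would take back some of that gain. The forecaster concluded that the step should be clearly downhill.

The level is ωB97M-V/def2-TZVP//B3LYP-D3(BJ)/def2-SVP in the gas phase and the energies are given in electronic energy, unless something else is named; a barrier is counted from the separated molecules. The calculation gives a 21.8 kcal/mol barrier in electronic energy above the separated molecules at ωB97M-V/def2-TZVP//B3LYP-D3(BJ)/def2-SVP in the gas phase. The blind forecast of 20.0 kcal/mol for the barrier in electronic energy above the separated molecules at ωB97M-V/def2-TZVP//B3LYP-D3(BJ)/def2-SVP in the gas phase came out 1.8 kcal/mol too low, which counts as a hit.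

Bare electronic energy is only the first way to quote this saddle point. With the zero point counted, the step has a 23.2 kcal/mol barrier in electronic energy with zero-point energy above the separated molecules at ωB97M-V/def2-TZVP//B3LYP-D3(BJ)/def2-SVP in the gas phase. Enthalpy comes next, with a 22.6 kcal/mol barrier in enthalpy above the separated molecules at ωB97M-V/def2-TZVP//B3LYP-D3(BJ)/def2-SVP in the gas phase. The free energy brings a 36.8 kcal/mol barrier in free energy (harmonic, 1 atm) above the separated molecules at ωB97M-V/def2-TZVP//B3LYP-D3(BJ)/def2-SVP in the gas phase.

The treatment of low modes after Grimme places each vibration's entropy between that of a harmonic oscillator and that of a free rotor, closer to the rotor the softer the vibration, while zero-point energy and enthalpy stay harmonic. That treatment yields a 37.1 kcal/mol barrier in free energy (low modes after Grimme, 1 atm) above the separated molecules at ωB97M-V/def2-TZVP//B3LYP-D3(BJ)/def2-SVP in the gas phase. The standard state is the remaining choice, and the harmonic treatment gives a 34.9 kcal/mol barrier in free energy (harmonic, 1 M) above the separated molecules at ωB97M-V/def2-TZVP//B3LYP-D3(BJ)/def2-SVP in the gas phase. The low-mode treatment then gives a 35.2 kcal/mol barrier in free energy (low modes after Grimme, 1 M) above the separated molecules at ωB97M-V/def2-TZVP//B3LYP-D3(BJ)/def2-SVP in the gas phase.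

Now the same geometries at other levels. With the saddle point and the minima on both sides kept as optimised at B3LYP-D3(BJ)/def2-SVP, the barrier in electronic energy above the separated molecules in the gas phase comes to 9.6 kcal/mol at B3LYP-D3(BJ)/def2-SVP, 21.8 kcal/mol at M06-2X/def2-TZVP, 19.5 kcal/mol at PBE0-D3(BJ)/def2-TZVP, 25.2 kcal/mol at ωB97X-D/def2-TZVP and 21.8 kcal/mol at ωB97M-V/def2-TZVP. Measured from the level that made the geometries, going from B3LYP-D3(BJ)/def2-SVP to M06-2X/def2-TZVP//B3LYP-D3(BJ)/def2-SVP, in electronic energy in the gas phase, raises the barrier, counted from the separated molecules, by 12.2 kcal/mol. Likewise, going from B3LYP-D3(BJ)/def2-SVP to PBE0-D3(BJ)/def2-TZVP//B3LYP-D3(BJ)/def2-SVP, in electronic energy in the gas phase, raises the barrier, counted from the separated molecules, by 9.9 kcal/mol. Finally, going from B3LYP-D3(BJ)/def2-SVP to ωB97X-D/def2-TZVP//B3LYP-D3(BJ)/def2-SVP, in electronic energy in the gas phase, raises the barrier, counted from the separated molecules, by 15.6 kcal/mol.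

Continuum solvent comes last. Going from the gas phase to a conductor-like polarizable continuum model of acetonitrile at B3LYP-D3(BJ)/def2-SVP, in electronic energy, raises the barrier, counted from the separated molecules, by 2.9 kcal/mol. Likewise, going from the gas phase to the SMD (solvation model based on density) continuum model of acetonitrile at B3LYP-D3(BJ)/def2-SVP, in electronic energy, raises the barrier, counted from the separated molecules, by 2.9 kcal/mol. For the second solvent, going from the gas phase to a conductor-like polarizable continuum model of toluene at B3LYP-D3(BJ)/def2-SVP, in electronic energy, raises the barrier, counted from the separated molecules, by 1.5 kcal/mol. In its other model, going from the gas phase to the SMD (solvation model based on density) continuum model of toluene at B3LYP-D3(BJ)/def2-SVP, in electronic energy, raises the barrier, counted from the separated molecules, by 2.3 kcal/mol.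

The geometry level gives a -32.2 kcal/mol reaction energy in electronic energy between the minima at the two ends of the path at B3LYP-D3(BJ)/def2-SVP in the gas phase. The path closes with a -26.7 kcal/mol reaction energy in electronic energy between the minima at the two ends of the path at ωB97M-V/def2-TZVP//B3LYP-D3(BJ)/def2-SVP in the gas phase. The separate molecules give a -33.7 kcal/mol reaction energy in electronic energy between the separate, relaxed molecules of the two sides at ωB97M-V/def2-TZVP//B3LYP-D3(BJ)/def2-SVP in the gas phase. The blind forecast of -27.0 kcal/mol for the reaction energy in electronic energy between the separate, relaxed molecules of the two sides at ωB97M-V/def2-TZVP//B3LYP-D3(BJ)/def2-SVP in the gas phase came out 6.7 kcal/mol too high.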